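On the board we have two molecules as drawn. One is a diazo compound whose diazo carbon also carries a methyl group and an acetyl group; the other is an alkyne with a hydrogen at one end and a cyano group at the other.

`CC(=O)[C:8](C)=[N+:6]=[N-:3].N#C[C:5]#[CH:7]>>CC(=O)[C@@:8]1(C)[N:6]=[N:3][C:5](C#N)=[CH:7]1`

In the drawing two bonds form, C8-C7 and N3-C5, and a ring of five atoms closes. Partner A is `CC(=O)[C:8](C)=[N+:6]=[N-:3]`, which bears N3, N6 and C8, and partner B is `[CH:7]#[C:5]C#N`, which bears C5 and C7. We keep in mind that at the reactant end of the path the two partners lie side by side in one complex.

In e, and in the order reactant end of the path, transition state, product end, the labelled atoms bear these IAO charges, at B3LYP-D3(BJ)/def2-SVP: C8 -0.10, 0.00, 0.05; N6 0.23, 0.14, -0.13; N3 -0.09, -0.04, -0.11; C7 -0.12, -0.17, -0.12; C5 -0.08, -0.11, 0.02.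

C8 is the diazo carbon, the one between the methyl group, the acetyl group and N6, and among the labelled atoms C8 has become more positive by 0.10 e on the way to the transition state, more than any other.

Again reactant end, transition state, product end of the path: the Wiberg orders (IAO basis, at B3LYP-D3(BJ)/def2-SVP) of the bonds that change: C8-C7 0.00, 0.36, 1.01; N3-C5 0.00, 0.21, 1.07; C8-N6 1.34, 1.21, 1.00; C7-C5 2.74, 2.39, 1.69; N6-N3 2.39, 2.34, 1.84.

C8-C7 joins the diazo carbon to the alkyne carbon that bears the hydrogen, while N3-C5 joins the terminal nitrogen to the alkyne carbon next to the cyano group; of the bonds that form or break, C8-C7, which forms, has come furthest at the transition state, 36% of its change in bond order, and N3-C5, which forms, least, 20%.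

Over the bonds that form or break (C8-C7 and N3-C5), and not over those that only change their order, the synchronicity at the transition state comes to 0.71; at 1 all of them would have gone through the same share of their change in bond order.

Both partners are drawn with a straight run of atoms, the diazo unit in one and the triple bond C7-C5 in the other, and each has to take up its place in the ring of five reacting atoms; to reach its shape at the transition state partner A needs 17.3 kcal/mol of electronic energy and partner B 10.0 kcal/mol at B3LYP-D3(BJ)/def2-SVP in the gas phase: the larger part of the distortion is partner A's. Against that cost, across C8-C7 and N3-C5, we have an electronic interaction energy of -17.6 kcal/mol between the two distorted partners at the transition state at B3LYP-D3(BJ)/def2-SVP in the gas phase.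

Added up over the changing bonds that end at one atom, the Wiberg orders at the reactant end of the path, at the transition state and at the product end come to: C8 (C8-C7 and C8-N6): 1.34, 1.57, 2.01, at the transition state neither lowest nor highest by as much as 0.10.

For the closure of C8-C7 and N3-C5 in this single step the calculation gives a barrier in electronic energy above the separated molecules at ωB97M-V/def2-TZVP//B3LYP-D3(BJ)/def2-SVP in the gas phase that comes to 12.6 kcal/mol.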